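In the reaction `COC(=O)[C:9](/[CH:8]=[N:2]/C(C)(C)C)=[N+:4]=[N-:7]>>COC(=O)[c:9]1[cH:8][n:2](C(C)(C)C)[n:7][n:4]1`, a methyl ester group sits on the diazo carbon C9 and a tert-butyl group sits on the imine nitrogen N2. As drawn, from left to right, this step is a ring closure of an alpha-diazoimine to a 1,2,3-triazole. The reactant is an open chain. C9 is the carbon of a diazo group whose two nitrogens are the inner N4, with the formal positive charge, and the terminal N7, with the formal negative charge. An imine unit stands on C9: C8, which bears one hydrogen, is double-bonded to N2. The chain runs through five atoms, with N2 at one end and N7 at the other, and these two end atoms share no bond in the reactant. The new bond is N2-N7, which closes the chain into a ring; no bond breaks. Reactant and product are isomers, one molecule on each side. The product ring holds five atoms, three of them nitrogen, and the drawing of the triazole carries no formal charge. In a form of the ring drawn with alternating bonds, N2-C8 and N4-C9 each drop to a single bond and C8-C9 rises to a double bond. N2 ends with three single bonds, to the tert-butyl carbon, to C8 and to N7. N7, terminal in the reactant, is bonded to N4 and N2 in the product. Both reaction energies are differences between the reactant and the product, each at its lowest located minimum, product side less reactant side; in this class one molecule becomes another; the geometries, the harmonic frequencies and the energies all come from one level, B3LYP-D3(BJ)/def2-SVP in the gas phase. The electronic reaction energy of this step, -19.4 kcal/mol, becomes -17.2 kcal/mol with zero-point energy: the correction amounts to +2.2 kcal/mol. Zero-point energy is what vibrations hold even at absolute zero; the number of molecules stays the same, so no free motion is traded for vibration: the correction comes from vibrations that have grown stiffer or softer. Taking every class together, over 14,077 computed steps in which one molecule becomes another, none larger than 26 non-hydrogen atoms, the correction has a median of 0.0 kcal/mol, and four in five lie between -0.9 kcal/mol and +1.8 kcal/mol; without a class to go by, the estimate is the electronic reaction energy itself, give or take 1.8 kcal/mol. Narrowed to this class (92 counted steps) the median correction is +2.1 kcal/mol and four in five fall between +1.8 kcal/mol and +2.5 kcal/mol; the step told here stands inside that range. The finer rule puts the reaction energy with zero-point energy of a further step of the class at its electronic reaction energy plus 2.1 kcal/mol, margin 0.4 kcal/mol (how far that range reaches from its median); both margins are on the correction between the two kinds of energy, neither on the level's own error. Here the rule by the count of molecules leaves -19.4 kcal/mol as it stands, and the calculation gives -17.2 kcal/mol: a gap of 2.2 kcal/mol, outside that rule's margin of 1.8 kcal/mol. The class's rule, worked likewise: -19.4 kcal/mol plus 2.1 kcal/mol gives -17.3 kcal/mol, 0.1 kcal/mol from the computed -17.2 kcal/mol, inside the class's margin of 0.4 kcal/mol; of the two the class's rule lands nearer.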